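The step as drawn is `CC[C@]1(C)C[C@@H:4]2[C:3](=O)[O:2][C@H:9]1[CH:5]=[CH:8]2>>O=[C:3]=[O:2].CC[C@]1(C)C[CH:4]=[CH:8][CH:5]=[CH:9]1`. As drawn, from left to right, this step is a retro-Diels-Alder loss of carbon dioxide from the bicyclic adduct of a 2-pyrone and an alkene. C9 bears one hydrogen, the lactone oxygen O2, the alkene carbon C5 and the ring carbon that holds a methyl and an ethyl group. C4 bears one hydrogen, the lactone carbonyl carbon C3, the alkene carbon C8 and a ring methylene group. The reactant is a bicycle with C4 and C9 as its bridgeheads, and the lactone unit of C3 and O2 spans them as a two-atom bridge. Two bonds break: C4-C3 and C9-O2. That bridge leaves as one molecule, carbon dioxide, in which O2-C3 rises to a double bond alongside the carbonyl bond. In the remaining ring, C4-C8 rises to a double bond, C5-C9 rises to a double bond, and C8-C5 drops to a single bond. The second product is a six-membered ring with two carbon-carbon double bonds, and in it the carbon holding the methyl and ethyl groups is bonded to the alkene carbon C9. Every structure stays as optimised in the gas phase; a solvent model changes the energy alone; barriers are heights above the reactant at its lowest located minimum; the level is B3LYP-D3(BJ)/def2-SVP throughout, and the kind of energy is electronic. This step's barrier stands at 32.3 kcal/mol in the gas phase and at 31.2 kcal/mol in a conductor-like polarizable continuum model of toluene: the change of medium shifts the barrier by -1.1 kcal/mol. Among the steps counted for the class, 400 in all, the shift of the barrier has -0.9 kcal/mol as its median and -1.2 kcal/mol to -0.3 kcal/mol as the span of eight in ten; this step is one of the counted; it lies within that span. Where a further step of this class comes in, the barrier in the gas phase less 0.9 kcal/mol serves as the estimate of the one in the conductor-like model of toluene, in most cases within 0.6 kcal/mol, the farthest that the span runs from its median; the margin speaks of the shift alone and leaves open whether the continuum model is right; more than half of the median shift is margin here (0.6 kcal/mol of 0.9 kcal/mol): the direction carries to a further step, the size much less so. Worked through for this step, 32.3 kcal/mol less 0.9 kcal/mol equals 31.4 kcal/mol, and the calculation in the conductor-like model of toluene has 31.2 kcal/mol; the gap, 0.2 kcal/mol, lies inside the margin; without the 0.9 kcal/mol of the rule the gap is 1.1 kcal/mol.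

How often such an estimate holds was counted on some computed cases of the class; for further cases it may hold less often.

With the geometries unchanged, a better level, ωB97M-V/def2-TZVP, gives this step a gas-phase barrier of 39.4 kcal/mol.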